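Which bonds have to be made and broken, by atom label, in the step `CC(=O)Oc1ccc(-[c:9]2[n:1][s:4][c:3](=O)[o:5]2)s1>>CC(=O)Oc1ccc([C:9]#[N+:1][S-:4])s1.O=[C:3]=[O:5]`, and what margin belongs to a further step of its class?

The step drawn here, read from left to right, is a loss of carbon dioxide from a 1,3,4-oxathiazol-2-one to a nitrile sulfide.

C9-O5 and S4-C3 break, and no bond forms between atoms that are apart on the left. C3-O5 rises to a double bond, and C9-N1 is drawn as a triple bond on the right.

The reactant `CC(=O)Oc1ccc(-c2nsc(=O)o2)s1` is one neutral molecule with two five-membered rings, joined by one bond. One ring is a thiophene and the other is the oxathiazolone. In the labelled form `CC(=O)Oc1ccc(-[c:9]2[n:1][s:4][c:3](=O)[o:5]2)s1`, the oxathiazolone ring runs C9, N1, S4, C3, O5 and back to C9. C3 lies between S4 and O5 and carries the carbonyl oxygen of the ring. C9 is bonded to the thiophene ring at a carbon next to the thiophene sulfur, while N1 and S4 carry no substituent. The other carbon next to that sulfur holds an acetate ester, attached through the single-bonded oxygen of the ester.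

The right side has two molecules. The first, `CC(=O)Oc1ccc([C:9]#[N+:1][S-:4])s1`, is the nitrile sulfide, an open chain in which C9 is bonded to the thiophene ring and to N1, and N1 is bonded to S4; the drawing puts a formal plus charge on N1 and a formal minus charge on S4. The second, `O=[C:3]=[O:5]`, is carbon dioxide, with C3 double-bonded to O5 and to the carbonyl oxygen of the former ring.

Both levels are run on one set of geometries, from B3LYP-D3(BJ)/def2-SVP; all energies are electronic energies in the gas phase; reaction energies are differences between the separate, relaxed molecules of the two sides.

For this step the calculation gives a reaction energy of 13.3 kcal/mol at B3LYP-D3(BJ)/def2-SVP and of 21.9 kcal/mol at ωB97M-V/def2-TZVP; that is a shift of +8.6 kcal/mol.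

For this class (261 counted steps), the same change of level shifts the reaction energy by +7.5 kcal/mol in the median, by +6.1 kcal/mol to +9.0 kcal/mol in eight of ten; this step is among those counted and lies inside that span.

As to a further step of the class, add 7.5 kcal/mol to the value at B3LYP-D3(BJ)/def2-SVP, and the result estimates that step's reaction energy at ωB97M-V/def2-TZVP; 1.5 kcal/mol is the margin, that span's farthest reach from its median; the margin tells how well the one level can stand in for the other in this class, not how accurate either is.

On this step: 13.3 kcal/mol plus 7.5 kcal/mol gives 20.8 kcal/mol; the calculation at ωB97M-V/def2-TZVP has 21.9 kcal/mol; the two values lie 1.1 kcal/mol apart, inside the margin.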